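`C[CH:4]=[N+:7]=[N-:9].CCO[C:2]#[CH:8]>>CCO[C:2]1=[CH:8][N:9]=[N:7][C@@H:4]1C`

`COC(=O)[CH:4]=[N+:7]=[N-:9].CCO[C:2]#[CH:8]>>CCO[C:2]1=[CH:8][N:9]=[N:7][C@H:4]1C(=O)OC`

The two reactions shown share their class: either one, taken from left to right as drawn, is a 1,3-dipolar cycloaddition of a diazo compound to an alkyne.

Both the methyl member and the methoxycarbonyl member hold the same alkyne on the left-hand side: its triple bond joins C2 to C8, C2 carries the ethoxy group and C8 a hydrogen. Beside it stands the diazo compound, a chain of C4, N7 and N9 drawn with two double bonds, a positive formal charge on N7 and a negative one on N9. The right-hand side of each reaction is a single molecule, a five-membered ring of C2, C8, N9, N7 and C4. It has two bonds that the left-hand side lacks: C4-C2 forms and N9-C8 forms. The formal charges are gone. C4-N7 drops to a single bond, and C2-C8, a triple bond on the left-hand side, is a double bond in the ring. The one group that is changed is a methyl group in the methyl member and a methoxycarbonyl group in the methoxycarbonyl member. On each side of both reactions it is bonded directly to C4, an atom whose bonds change.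

The structures of reactants and products were optimised once, in the gas phase, and both media use them; right-hand side less left-hand side, taken between the separate, relaxed molecules of the two sides: that is either member's reaction energy; two reaction energies within 1.0 kcal/mol of each other are too close to call; otherwise the more negative one is named as the lower; neither the kind of energy nor the level changes: each number is an electronic reaction energy at B3LYP-D3(BJ)/def2-SVP. Taken in the gas phase, the reaction energy is -65.4 kcal/mol in the methyl member's case and -54.5 kcal/mol in the methoxycarbonyl member's: a difference of 10.9 kcal/mol, and the methyl member lies lower. In a conductor-like polarizable continuum model of acetonitrile, -67.2 kcal/mol is computed as the reaction energy of the methyl member, -56.0 kcal/mol as that of the methoxycarbonyl member, so that the methyl member lies 11.2 kcal/mol lower. The methoxycarbonyl member's reaction energy less the methyl member's equals the energy of an exchange on paper, in which the methoxycarbonyl member's reaction runs forwards and the methyl member's backwards. From the gas phase to the conductor-like model of acetonitrile, -1.8 kcal/mol is the shift of the methyl member's reaction energy and -1.5 kcal/mol that of the methoxycarbonyl member's; the difference was +10.9 kcal/mol and becomes +11.2 kcal/mol: a change of 0.3 kcal/mol. The count for this class covers 329 pairs built from 315 reactions: by size, reaction energies shift by 1.0 kcal/mol in the median and differences change by 0.6 kcal/mol; eight in ten differences change by no more than 1.6 kcal/mol; 261 pairs can be ranked in the gas phase, and in the conductor-like model of acetonitrile the ranking is unchanged in 227, reversed in none and lost, as too close, in 34; this pair was itself counted. Looking ahead to the next pair of this class, the difference in the conductor-like model of acetonitrile can be put equal to the one in the gas phase, a rule that is off by 1.6 kcal/mol or less eight times out of ten; of the 261 ranked pairs the ranking survives in 227; single reaction energies are shifted more, but less than twice as much: 1.0 kcal/mol against 0.6 kcal/mol in the median; the 1.6 kcal/mol reflects how the differences scatter, not how accurate the continuum model is. The rule, applied to this pair, misses by 0.3 kcal/mol, within the 1.6 kcal/mol allowed; the ranking is the same both times: the methyl member lies lower in the gas phase and in the conductor-like model of acetonitrile.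

How often such an estimate holds was counted on some computed cases of the class; for further cases it may hold less often.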